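Start with the ring of five atoms in which the bonds change, and read it off the reaction as drawn: `CC[N+:4](=[CH2:9])[O-:7].CCC/[CH:2]=[CH:3]/C>>CCC[C@@H:2]1[O:7][N:4](CC)[CH2:9][C@H:3]1C`. The step drawn here, read from left to right, is a 1,3-dipolar cycloaddition of a nitrone to an alkene.

Walk round that ring with me. On the left, N4 carries the ethyl group and a positive charge, O7 carries a negative charge, and C9 is the methylene end, double-bonded to N4. In the other molecule, C2 carries the propyl chain, C3 carries the methyl group, and the two share a double bond. What has to change? Two bonds form: C9-C3 and O7-C2. C9-N4 drops to a single bond, and so does C3-C2. The transition state between the two ends is endo.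

So you have one saddle point. How high is it? And what number do you quote once you change the level, or surround the molecules with a continuum? Take these in turn.

First the convention: unless something else is named, barriers are counted from the separated molecules and given in electronic energy, in the gas phase, at ωB97M-V/def2-TZVP//B3LYP-D3(BJ)/def2-SVP. For this saddle point the calculation gives a 13.6 kcal/mol barrier at ωB97M-V/def2-TZVP//B3LYP-D3(BJ)/def2-SVP in the gas phase, in electronic energy, above the separated molecules.

Now hold the geometries still and change only the level. With the saddle point and the minima on both sides kept as optimised at B3LYP-D3(BJ)/def2-SVP, the barrier in electronic energy above the separated molecules in the gas phase comes to 8.1 kcal/mol at B3LYP-D3(BJ)/def2-SVP, 8.0 kcal/mol at B3LYP-D3(BJ)/6-31G(d), 14.7 kcal/mol at M06-2X/def2-TZVP, 13.5 kcal/mol at ωB97X-D/6-311+G(d,p) and 13.6 kcal/mol at ωB97M-V/def2-TZVP.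

How does each compare with the level of the geometries themselves? Begin with the other basis set on the same functional: from B3LYP-D3(BJ)/def2-SVP to B3LYP-D3(BJ)/6-31G(d)//B3LYP-D3(BJ)/def2-SVP the barrier, counted from the separated molecules, moves by 0.1 kcal/mol: the two values count as about the same; both barriers are in electronic energy in the gas phase. Turn to a different functional, and from B3LYP-D3(BJ)/def2-SVP to M06-2X/def2-TZVP//B3LYP-D3(BJ)/def2-SVP the barrier, counted from the separated molecules, rises by 6.6 kcal/mol; both barriers are in electronic energy in the gas phase. In the third comparison, from B3LYP-D3(BJ)/def2-SVP to ωB97X-D/6-311+G(d,p)//B3LYP-D3(BJ)/def2-SVP the barrier, counted from the separated molecules, rises by 5.4 kcal/mol; both barriers are in electronic energy in the gas phase.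

Last, put a continuum around the molecules. What does that do to the count? The calculation tries two solvents, each with two continuum models. In the first case, the barrier, counted from the separated molecules, rises by 2.6 kcal/mol on the way from the gas phase into a conductor-like polarizable continuum model of acetonitrile, at B3LYP-D3(BJ)/def2-SVP, in electronic energy. In the second, the barrier, counted from the separated molecules, rises by 2.5 kcal/mol on the way from the gas phase into the SMD (solvation model based on density) continuum model of acetonitrile, at B3LYP-D3(BJ)/def2-SVP, in electronic energy. In the third, the barrier, counted from the separated molecules, rises by 1.4 kcal/mol on the way from the gas phase into a conductor-like polarizable continuum model of toluene, at B3LYP-D3(BJ)/def2-SVP, in electronic energy. In the fourth, the barrier, counted from the separated molecules, rises by 1.8 kcal/mol on the way from the gas phase into the SMD (solvation model based on density) continuum model of toluene, at B3LYP-D3(BJ)/def2-SVP, in electronic energy.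

Where does the step lead? O7 is now bonded to C2 and C9 to C3, in the ring of `CCC[C@@H]1ON(CC)C[C@H]1C`.

The path shows a -24.2 kcal/mol reaction energy at B3LYP-D3(BJ)/def2-SVP in the gas phase, in electronic energy, between the minima at the two ends of the path.

The step carries a -29.7 kcal/mol reaction energy at ωB97M-V/def2-TZVP//B3LYP-D3(BJ)/def2-SVP in the gas phase, in electronic energy, between the minima at the two ends of the path.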